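`C=C/C=C/[c:5]1o[cH:9][cH:3][cH:8]1.FC[CH:7]=[O:6]`

Six atoms make up the ring in which the bonds change: C5, C8, C3 and C9 from the diene, O6 and C7 from the heterodienophile. I write the step down before anything else: `C=C/C=C/[c:5]1o[cH:9][cH:3][cH:8]1.FC[CH:7]=[O:6]>>C=C/C=C/[C@:5]12O[C@H:9]([CH:3]=[CH:8]1)[O:6][C@@H:7]2CF`. As drawn, from left to right, this step is a hetero-Diels-Alder reaction of a diene with a heterodienophile.

Now I read the drawing, atom by atom. C5 holds the open dienyl chain. C7 holds the fluoromethyl group. The ring oxygen stays bonded to C5 and C9. C5-C7 forms. C9-O6 forms. That makes two new bonds, one at each end of the ring of six. C7-O6 drops to a single bond. C5-C8 drops to a single bond, and so does C3-C9. C8-C3 rises to a double bond. The transition state is endo.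

I have my questions. How high is the saddle point? Which number do I call the barrier? How far does that number move from one kind of energy to the next? Where does the step end?

I fix the convention now: the level is ωB97M-V/def2-TZVP//B3LYP-D3(BJ)/def2-SVP in the gas phase, the energies are given in electronic energy and a barrier is counted from the separated molecules, unless something else is named. I start from the bare saddle point, with a barrier that comes to 22.5 kcal/mol above the separated molecules, in electronic energy at ωB97M-V/def2-TZVP//B3LYP-D3(BJ)/def2-SVP in the gas phase. Zero-point energy is my next stop, and the calculation has a barrier that comes to 24.6 kcal/mol above the separated molecules, in electronic energy with zero-point energy at ωB97M-V/def2-TZVP//B3LYP-D3(BJ)/def2-SVP in the gas phase. Enthalpy comes after that, with a barrier that comes to 23.6 kcal/mol above the separated molecules, in enthalpy at ωB97M-V/def2-TZVP//B3LYP-D3(BJ)/def2-SVP in the gas phase.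

Then I move to free energy. The free energy of activation is the free-energy difference between the transition state and the starting molecules, at a given temperature and standard state. For this step I write down a barrier that comes to 38.1 kcal/mol above the separated molecules, in free energy (harmonic, 1 atm) at ωB97M-V/def2-TZVP//B3LYP-D3(BJ)/def2-SVP in the gas phase. I keep one shift beside it: the barrier, counted from the separated molecules, rises by 15.6 kcal/mol when free energy (harmonic, 1 atm) takes the place of electronic energy at B3LYP-D3(BJ)/def2-SVP in the gas phase.

The low modes are my next switch. Their treatment brings a barrier that comes to 38.5 kcal/mol above the separated molecules, in free energy (low modes after Grimme, 1 atm) at ωB97M-V/def2-TZVP//B3LYP-D3(BJ)/def2-SVP in the gas phase.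

The standard state is the final switch. I take the harmonic route again and note a barrier that comes to 36.2 kcal/mol above the separated molecules, in free energy (harmonic, 1 M) at ωB97M-V/def2-TZVP//B3LYP-D3(BJ)/def2-SVP in the gas phase. With the low modes treated, I note a barrier that comes to 36.6 kcal/mol above the separated molecules, in free energy (low modes after Grimme, 1 M) at ωB97M-V/def2-TZVP//B3LYP-D3(BJ)/def2-SVP in the gas phase.

Now the end of the step. The path has a reaction energy that comes to 8.0 kcal/mol between the minima at the two ends of the path, in electronic energy at ωB97M-V/def2-TZVP//B3LYP-D3(BJ)/def2-SVP in the gas phase. It also has a reaction energy that comes to 16.0 kcal/mol between the minima at the two ends of the path, in electronic energy at B3LYP-D3(BJ)/def2-SVP in the gas phase.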